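Which groups sit on the reacting atoms of `CC(C)(C)O[C:9]1=[CH:3][CH2:4][S:8](=O)(=O)[CH2:1]1>>CC(C)(C)O[C:9]([CH:3]=[CH2:4])=[CH2:1].O=[S:8]=O`? The starting material is a five-membered ring of four carbons and one sulfur. S8 carries two oxygens, each doubly bonded, and is joined to two methylene carbons, C1 and C4. C3 and C9 make up the one carbon-carbon double bond of the ring. C9 carries the tert-butoxy group through its oxygen, and C3 carries one hydrogen.

How are these atoms linked? Going round from S8, the ring runs through C4 to C3, on to C9, through C1 and back to S8. So each methylene carbon stands between the sulfur and one end of the double bond: C4 next to C3, C1 next to C9. The tert-butoxy group thus sits one bond away from C1 and two bonds away from C4.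

What leaves, and what stays? The species `O=[S:8]=O` is sulfur dioxide, and S8 leaves with both its oxygens. The other product, `[CH2:4]=[CH:3][C:9](=[CH2:1])OC(C)(C)C`, is an open chain of four carbons, C1, C9, C3 and C4, with the tert-butoxy group still on C9.

Which bonds change? S8 has two bonds to carbon in the ring, and both go: C4-S8 breaks and C1-S8 breaks, in the same step. Each carbon freed from sulfur ends as a methylene end of a double bond: C4-C3 rises to a double bond, and C9-C1 rises to a double bond. C3-C9, the double bond of the ring, drops to a single bond. The three carbon-carbon links C9-C1, C3-C9 and C4-C3 stay in place throughout, so no new link between atoms forms. The four carbons go from one double bond to two, and the chain reads as a diene with C3-C9 at its centre.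

Each number in a solvent rests on single points at the gas-phase geometries, in electronic energy at B3LYP-D3(BJ)/def2-SVP, and is set against the gas phase; the barrier is counted from the minimum at the reactant end of the path; up to 0.5 kcal/mol counts as about the same. The calculation finds a barrier of 18.5 kcal/mol in the gas phase for this step.

The conductor-like model lowers the barrier by 0.1 kcal/mol in acetonitrile and raises it by 0.1 kcal/mol in toluene: both count as about the same as in the gas phase. SMD leaves the barrier unchanged to the tenth of a kcal/mol in acetonitrile and raises it by 0.1 kcal/mol in toluene: both count as about the same as in the gas phase. For each solvent the two continuum models, the conductor-like one and SMD, give barriers within 0.5 kcal/mol of each other.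

Charges are IAO charges. The labelled atoms are, as drawn, the ring atoms C1, C3, C4, C9 and S8: C4-S8 and C1-S8 break, C4-C3 and C9-C1 rise to double bonds, and C3-C9 drops to a single bond. Signs aside, the labelled atoms bear 0.53 e less charge at the transition state than at the reactant end of the path. In every 100 steps computed alike whose labelled atoms bear over 0.10 e less charge, signs aside, at the transition state, acetonitrile in the conductor-like model lowers the barrier in 31, raises it in 33 and leaves it about the same in 36: this step belongs to the 36 with about the same barrier; in SMD acetonitrile leaves this step's barrier about the same. With the geometries unchanged, a better level, ωB97M-V/def2-TZVP, gives this step a gas-phase barrier of 32.1 kcal/mol.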